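`C[Si](C)(C)Cc1cc[c:3]([N:4]=[N+:7]=[N-:5])[n:1]c1`

What barrier do I quote for this azide closing onto its own ring nitrogen, and how far does the figure depend on where it is quoted?

Take the groups on the reacting atoms. The azido group stands on ring carbon C3 of a pyridine ring, and the ring nitrogen N1 sits directly beside C3. The whole step as drawn is `C[Si](C)(C)Cc1cc[c:3]([N:4]=[N+:7]=[N-:5])[n:1]c1>>C[Si](C)(C)Cc1cc[c:3]2[n:4][n:7][n:5][n:1]2c1`. The azido group is a chain of three nitrogens: N4 is bonded to C3, N7 is the middle atom with the formal positive charge, and N5 is the end atom with the formal negative charge. N1 carries no substituent in the reactant, and C3 carries no hydrogen. The trimethylsilylmethyl group stands on the ring carbon para to C3, and one ring carbon bearing hydrogen separates that position from N1. This group is bonded to none of the labelled atoms, and it is the same group in reactant and product.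

Now follow the end of the chain. N5 bonds to N1: N1-N5 forms, and it is the one new bond of the step. No bond breaks as drawn, and the chain from C3 through N4 and N7 to N5 stays connected. Closing N5 onto N1 makes a ring of C3, N4, N7, N5 and N1, so the product `C[Si](C)(C)Cc1cc[c:3]2[n:4][n:7][n:5][n:1]2c1` has a five-membered ring fused to the six-membered pyridine ring, the two rings sharing C3 and N1. That new ring holds four nitrogens and one carbon. The product as drawn carries no formal charges, and N1 is now bonded to three ring atoms. Every atom of the reactant is still there in the product, so one molecule rearranges, and the height of the saddle point between the two minima is what you quote.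

No structure was relaxed in a solvent: each number there rests on single points at the gas-phase geometries and is set against the gas phase; energies are electronic, at B3LYP-D3(BJ)/def2-SVP, the barrier counted from the minimum at the reactant end of the path; 0.5 kcal/mol or less counts as about the same.

In the calculation, the closure of N5 onto N1 has a barrier of 20.4 kcal/mol in the gas phase.

Acetonitrile lowers the barrier by 1.6 kcal/mol in the conductor-like model and lowers it by 2.4 kcal/mol in SMD.

Toluene lowers the barrier by 0.8 kcal/mol in the conductor-like model and lowers it by 1.5 kcal/mol in SMD.

Acetonitrile leaves the barrier 0.8 kcal/mol below where toluene leaves it, both in the conductor-like model.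

By charge is meant the IAO charge.

The labelled atoms are the ring nitrogen N1, the ring carbon C3 and the azide nitrogens N4, N7 and N5 as drawn; at them N1-N5 forms, while C3-N4, N4-N7 and N7-N5 become aromatic bonds of the new ring.

Signs aside, the labelled atoms bear 0.36 e less charge at the transition state than at the reactant end of the path.

Take 100 steps computed alike whose labelled atoms bear over 0.10 e less charge, signs aside, at the transition state: acetonitrile in the conductor-like model lowers the barrier in 31 of them, leaves it about the same in 35 and raises it in 34; this step is among the 31 with the lower barrier; in SMD acetonitrile lowers this step's barrier.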